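Question: which bonds are made and which are lost when the terminal alkyne and boron trichloride below become one molecule?

In the alkyne `[CH:4]#[C:6]C(C)(C)CC(C)C`, nine carbons in all, the inner alkyne carbon C6 is attached to a quaternary carbon bearing two methyl groups and an isobutyl chain, and the terminal carbon C4 bears one hydrogen. In the second molecule, `Cl[B:7](Cl)[Cl:1]`, the boron atom B7 bears three chlorines, one of them labelled Cl1. Drawn with labels, the step is `CC(C)CC(C)(C)[C:6]#[CH:4].Cl[B:7](Cl)[Cl:1]>>CC(C)CC(C)(C)/[C:6](=[CH:4]/[Cl:1])[B:7](Cl)Cl`. The step drawn here, read from left to right, is a haloboration of an alkyne, boron and the halogen adding to one side over four centres.

The right side holds one molecule, `CC(C)CC(C)(C)/[C:6](=[CH:4]/[Cl:1])[B:7](Cl)Cl`, an alkene with a dichloroboryl group. No atom is lost: every atom of the two molecules on the left stands in the one on the right. Two bonds are new on that side. C6-B7 forms between the inner alkyne carbon and boron, and C4-Cl1 forms between the terminal carbon and a chlorine that boron held. One bond is gone: B7-Cl1 breaks. C6-C4, drawn triple in the alkyne, is drawn double in the product. Across that double bond, Cl1 and B7 stand cis to each other as drawn.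

Both reaction energies are differences between the separate, relaxed molecules of the two sides, product side less reactant side; the geometries, the harmonic frequencies and the energies all come from one level, B3LYP-D3(BJ)/def2-SVP in the gas phase; throughout this class two molecules become one; 298.15 K, every species an ideal gas at 1 atm; the entropy term means minus the temperature times the entropy of the product side less that of the reactant side, so lost entropy shows as a plus. This step's reaction energy is -18.5 kcal/mol in electronic energy and -4.1 kcal/mol in free energy: a correction of +14.4 kcal/mol. The entropy term alone comes to +12.1 kcal/mol: the product is one molecule where two moved and turned freely, and that motion is now vibration; the rest of the correction, +2.3 kcal/mol, is zero-point energy and thermal enthalpy. Across all classes, over 30,148 computed steps in which two molecules become one (none larger than 28 non-hydrogen atoms), the middle one of the corrections is +18.1 kcal/mol; four in five stay between +16.0 kcal/mol and +19.8 kcal/mol; a step of an unknown class can go by the rule by the count of molecules: add 18.1 kcal/mol to its electronic reaction energy, with a margin of 2.1 kcal/mol. The margin is too narrow for some kinds of joining, though, whose correction is only about 15 kcal/mol. Within the class, over 87 counted steps, the correction has its median at +13.9 kcal/mol; +12.8 kcal/mol to +15.1 kcal/mol holds four of five; the step told here stands inside that range. The reaction energy in free energy of a further step of this class is estimated as its electronic reaction energy plus 13.9 kcal/mol, the margin being 1.2 kcal/mol (how far that range reaches from its median: at least four in five of the counted steps stay within that margin); the margins told here describe the correction's spread, not the reaction energy's accuracy. For this step the count of molecules alone leads to -0.4 kcal/mol, the calculation to -4.1 kcal/mol: a gap of 3.7 kcal/mol, outside the count's margin of 2.1 kcal/mol. Worked with the class's median, -18.5 kcal/mol plus 13.9 kcal/mol comes to -4.6 kcal/mol, which lies 0.5 kcal/mol from the computed -4.1 kcal/mol, inside the class's margin of 1.2 kcal/mol; of the two the class's rule lands nearer.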